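`C[Si:6](C)(C)[C:1](C1CCC1)=[O:9]`

Look with me at the groups you can read off the drawing: a trimethylsilyl group and a cyclobutyl group both sit on one carbonyl carbon, C1, in `C[Si:6](C)(C)[C:1](C1CCC1)=[O:9]`. The whole step as drawn is `C[Si:6](C)(C)[C:1](C1CCC1)=[O:9]>>C[Si:6](C)(C)[O:9][C:1]C1CCC1`. The step drawn here, read from left to right, is a 1,2-shift of silicon from carbon to oxygen in an acylsilane.

What does C1 bear in the reactant? You find three neighbours: Si6, the carbon that links the cyclobutyl group, and O9, held by a double bond. And Si6? It carries three methyl groups beside its bond to C1, four bonds in all, and none of those methyl groups is touched in this step. O9 is a terminal oxygen: it is bonded to C1 and to nothing else. The cyclobutyl group is a ring of four carbons, with one hydrogen on the carbon that links it to the rest of the molecule. You will find neither that hydrogen nor any ring bond among the bonds that change.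

Which bonds do change? Three of them, all among C1, Si6 and O9. Si6-C1 breaks. Si6-O9 forms. C1-O9 drops to a single bond. Neither side carries a formal charge, and the two structures are isomers.

What is new in `C[Si:6](C)(C)[O:9][C:1]C1CCC1`? O9 now bears Si6 and C1, each by a single bond, and C1 now bears O9 and the cyclobutyl group and nothing else, a carbene carbon as drawn.

Geometries from B3LYP-D3(BJ)/def2-SVP; on them electronic energies in the gas phase, barriers from the reactant at its lowest located minimum. At B3LYP-D3(BJ)/def2-SVP this step's barrier is 37.2 kcal/mol, at B3LYP-D3(BJ)/def2-TZVP 33.9 kcal/mol: a move by -3.3 kcal/mol. The 41 steps of its class computed alike show -3.6 kcal/mol in the median for that change, eight of ten between -3.9 kcal/mol and -3.2 kcal/mol: this step lies inside that span. For a next step of this class computed alike: add the class's median to the barrier at B3LYP-D3(BJ)/def2-SVP and allow for 0.4 kcal/mol: in eight of ten or more of these steps the sum lay that near the barrier at B3LYP-D3(BJ)/def2-TZVP. For this step the sum is 33.6 kcal/mol and the barrier at B3LYP-D3(BJ)/def2-TZVP 33.9 kcal/mol: 0.3 kcal/mol apart, within the allowance; without the median added the miss is 3.3 kcal/mol; this step is one of the 41 steps counted.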